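The 4-methoxyphenyl member is drawn as `COc1ccc([N+:9]([BH3-:5])=[CH2:4])cc1>>COc1ccc([N:9]([BH2:5])[CH3:4])cc1`, and the (methoxycarbonyl)methyl member as `COC(=O)C[N+:9]([BH3-:5])=[CH2:4]>>COC(=O)C[N:9]([BH2:5])[CH3:4]`.

Taken from left to right as drawn, each of the two reactions is a hydride shift from boron to carbon in the Lewis adduct of a borane and an imine.

The single change between the two members is the group on N9: a 4-methoxyphenyl ring in the 4-methoxyphenyl member, a (methoxycarbonyl)methyl group in the (methoxycarbonyl)methyl member. On the left-hand side of either reaction, N9 bears a formal positive charge and B5 a formal negative charge; N9 is joined to B5 by a single bond and to the methylene carbon C4 by a double bond, and B5 carries three hydrogens, H5 among them. On the right-hand side N9 and B5 are neutral, B5 carries two hydrogens, and C4 is a methyl carbon with three. The H5-C4 bond is new on the right-hand side and the B5-H5 bond is gone, while C4-N9 drops to a single bond. On both sides the changed group is bonded directly to N9, an atom with a changing bond. In the 4-methoxyphenyl member a ring carbon is the atom bonded to N9, and the methoxy group stands para to it; in the (methoxycarbonyl)methyl member a methylene carbon is bonded to N9, and the ester group stands on that carbon.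

The structures of reactants and products were optimised once, at B3LYP-D3(BJ)/def2-SVP, and their harmonic frequencies come from that level too; neither the level nor the medium changes: each number is a reaction energy at B3LYP-D3(BJ)/def2-SVP in the gas phase; which member has the lower, that is the more negative, reaction energy is said only for differences above 1.0 kcal/mol; right-hand side less left-hand side, taken between the reactant and the product, each at its lowest located minimum: that is either member's reaction energy; free energy is meant at 298.15 K, with each molecule as an ideal gas at 1 atm.

The reaction energies in electronic energy are -30.4 kcal/mol (the 4-methoxyphenyl member) and -31.8 kcal/mol (the (methoxycarbonyl)methyl member): a difference of 1.4 kcal/mol, and the (methoxycarbonyl)methyl member lies lower.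

In free energy, -28.4 kcal/mol is computed as the reaction energy of the 4-methoxyphenyl member, -29.5 kcal/mol as that of the (methoxycarbonyl)methyl member: the (methoxycarbonyl)methyl member is lower in reaction energy by 1.1 kcal/mol.

Subtracting the 4-methoxyphenyl member's reaction energy from the (methoxycarbonyl)methyl member's gives the energy of a formal exchange: the (methoxycarbonyl)methyl member's reaction forwards, the 4-methoxyphenyl member's backwards.

From electronic energy to free energy, +2.0 kcal/mol is the shift of the 4-methoxyphenyl member's reaction energy and +2.3 kcal/mol that of the (methoxycarbonyl)methyl member's; the difference between the two changes by 0.3 kcal/mol, from -1.4 kcal/mol to -1.1 kcal/mol.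

In this class, where 130 pairs of 95 reactions are counted, this change of the kind of energy shifts a reaction energy by 2.0 kcal/mol and the difference within a pair by 0.5 kcal/mol, median sizes; in eight pairs out of ten the difference changes by at most 1.1 kcal/mol; of 86 pairs with a lower member in electronic energy, that member is still the lower in free energy in 70, the other one in none, and the call is too close in 16; this pair is one of the pairs counted for the class.

If a pair is a new one of this class, carry the difference in electronic energy over unchanged; eight times out of ten the difference in free energy lies within 1.1 kcal/mol of that; the ranking is kept in 70 of 86 ranked pairs; a difference changes by 0.5 kcal/mol in the median, a reaction energy on its own shifts by 2.0 kcal/mol: at least twice as much; the accuracy of the harmonic treatment is not what these counts test.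

This pair: a change of 0.3 kcal/mol in the difference, within the 1.1 kcal/mol that covers eight pairs in ten; in electronic energy as in free energy, the lower reaction energy belongs to the (methoxycarbonyl)methyl member.

How often such an estimate holds was counted on some computed cases of the class; for further cases it may hold less often.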